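On seeing `O=[c:2]1[o:4][n:5][c:7](-[c:6]2ccccn2)[o:9]1>>O=[C:2]=[O:4].c1cc[c:6]([N:5]=[C:7]=[O:9])nc1`, the forecaster thought of a ring falling apart in a single event.

The step drawn here, read from left to right, is a loss of carbon dioxide from a dioxazolone to an isocyanate (the Lossen type).

What do the structures show? The reactant holds a five-membered ring with a pyridyl ring attached to it. C2 carries an exocyclic oxygen and is bonded in the ring to O4 and O9. N5 is joined to O4 and to C7, and C7 carries the pyridyl ring through C6. The drawing asks for three bonds to break, C6-C7, N5-O4 and C2-O9, and for one to form, C6-N5. C2 leaves with O4 and its exocyclic oxygen as carbon dioxide, while C7 keeps O9 and N5 in the isocyanate on the pyridyl ring.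

What should the climb cost? The forecaster reasoned that the nitrogen-oxygen bond was the weakest bond in the ring. It reasoned that the release of carbon dioxide would be a strong pull on the step. Three bonds should have to loosen in one step, and the migration would demand a bridged arrangement of C6. The pyridyl ring might stabilise the bridging carbon somewhat through its pi system. Its ring nitrogen should make it a weaker migrating group than a plain phenyl. The forecaster judged the barrier from these points.

What should the saddle point look like? The nitrogen-oxygen bond was expected to be well stretched but unbroken. The new C6-N5 contact was expected to be still long, since the migration would lag behind ring opening. The forecaster concluded that partial progress in all coordinates would make the transition state central.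

Now for the height of the barrier. Barriers are counted from the minimum at the reactant end of the path; unless something else is named they are given in electronic energy, in the gas phase, at B3LYP-D3(BJ)/def2-SVP. Three further treatments of the same optimised structures come first. The first arrives at a 37.4 kcal/mol barrier in electronic energy above the minimum at the reactant end of the path at B3LYP-D3(BJ)/def2-TZVP//B3LYP-D3(BJ)/def2-SVP in the gas phase. The second stands at a 42.8 kcal/mol barrier in electronic energy above the minimum at the reactant end of the path at ωB97X-D/6-311+G(d,p)//B3LYP-D3(BJ)/def2-SVP in the gas phase. The third yields a 48.8 kcal/mol barrier in electronic energy above the minimum at the reactant end of the path at ωB97X-D/def2-SVP//B3LYP-D3(BJ)/def2-SVP in the gas phase. The reference climb in the calculation is a 41.5 kcal/mol barrier in electronic energy above the minimum at the reactant end of the path at B3LYP-D3(BJ)/def2-SVP in the gas phase. The blind forecast of 36.0 kcal/mol for the barrier in electronic energy above the minimum at the reactant end of the path at B3LYP-D3(BJ)/def2-SVP in the gas phase was 5.5 kcal/mol too low.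

What does a surrounding medium do to this barrier? Going from the gas phase to the SMD (solvation model based on density) continuum model of acetonitrile at B3LYP-D3(BJ)/def2-SVP, in electronic energy, moves the barrier, counted from the reactant at its lowest located minimum, by 0.4 kcal/mol, which counts as about the same. For the other solvent the account runs the same way: going from the gas phase to the SMD (solvation model based on density) continuum model of toluene at B3LYP-D3(BJ)/def2-SVP, in electronic energy, moves the barrier, counted from the reactant at its lowest located minimum, by 0.0 kcal/mol, which counts as about the same.

And the step as a whole? It comes with a reaction energy in electronic energy between the minima at the two ends of the path at B3LYP-D3(BJ)/def2-SVP in the gas phase that comes to -53.6 kcal/mol.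

Next comes the geometry of the saddle point, starting with the new bond. The optimised structure has a C6-N5 distance of 2.17 Å at the transition state, set beside a C6-N5 distance of 1.39 Å at the product end of the path. The blind forecast of 2.05 Å for C6-N5 at the transition state was 0.12 Å too short, which counts as a hit.

The nitrogen-oxygen bond is the next to settle. It goes from an N5-O4 distance of 1.40 Å at the reactant end of the path to an N5-O4 distance of 1.93 Å at the transition state. The forecast of 1.85 Å for N5-O4 was 0.08 Å too short, which counts as a hit.

Two bonds of the drawing remain. The ring bond at the carbonyl carbon goes from a C2-O9 distance of 1.38 Å at the reactant end of the path to a C2-O9 distance of 2.12 Å at the transition state. The bond that carries the pyridyl ring goes from a C6-C7 distance of 1.47 Å at the reactant end of the path to a C6-C7 distance of 1.55 Å at the transition state.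

The last question is the look of the saddle point. By bond order is meant the Wiberg bond order in the IAO basis, by charge the IAO charge. The new bond stands at C6-N5 with a bond order of 0.14 at the transition state. The bond order of C6-C7 at the transition state, 0.81, is larger than that of N5-O4, 0.36. The bond order of C2-O9 at the transition state, 0.20, is smaller than that of N5-O4, 0.36. Two ring bonds that stay in place show C7-O9 with a bond order of 1.50 at the transition state and O4-C2 with a bond order of 1.67.

The charges on the two oxygen atoms of the breaking ring bonds come next. One of them carries -0.21 e on O4 at the reactant end of the path, set beside -0.30 e on O4 at the transition state. The other carries -0.28 e on O9 at the reactant end of the path, set beside -0.45 e on O9 at the transition state.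

How far has each bond come? C6-N5 has made 13% of its change in bond order, and C6-C7 has made 22% of its change in bond order. N5-O4 has made 65% of its change in bond order, and C2-O9 has made 79% of its change in bond order. The four forming and breaking bonds have made 45% of their change in bond order on average. The saddle point carries a synchronicity of 0.59 at the transition state. Along the path the bonds change in one stage. The blind forecast that the transition state would be central holds: this is a central transition state.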